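`COC[N:5]=[N+:4]=[N-:6].Fc1cc(F)cc(C[C:1]#[CH:8])c1`

Notes to self on this step, starting from the drawing. The azide nitrogen N5 carries a methoxymethyl group, and N6 is the free end of the azide. On the alkyne, C1 carries a methylene linked to a difluorophenyl ring, while C8 carries only its hydrogen.

The reaction as drawn: `COC[N:5]=[N+:4]=[N-:6].Fc1cc(F)cc(C[C:1]#[CH:8])c1>>COC[n:5]1[n:4][n:6][cH:8][c:1]1Cc1cc(F)cc(F)c1`

The step drawn here, read from left to right, is a 1,3-dipolar cycloaddition of an azide to an alkyne.

Two bonds form, N5-C1 and N6-C8. The product has a five-membered ring of three nitrogens and two carbons. The methoxymethyl group sits on one ring nitrogen and the difluorobenzyl arm on the neighbouring ring carbon.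

What would one expect from these structures alone? The forecaster reasoned that the methoxymethyl group would leave the azide behaving like a simple alkyl azide. It reasoned that the methylene would insulate the ring from the triple bond. The forecaster judged that neither partner was strongly activated and that this uncatalysed addition would be slow. It expected the distortion of the linear azide and the linear alkyne to be the main cost of the barrier. The forecaster also expected the adjacent substituents to nudge the barrier up slightly. On the energy released, it reasoned that two pi bonds would be traded for two sigma bonds. It expected a strongly exothermic reaction, with a new heterocycle gained and a high-energy azide lost.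

Time for numbers. Unless something else is named, barriers are counted from the separated molecules and given in electronic energy, in the gas phase, at ωB97M-V/def2-TZVP//B3LYP-D3(BJ)/def2-SVP.

The saddle point, with its five reacting atoms in a ring, has a barrier that comes to 18.0 kcal/mol above the separated molecules, in electronic energy at ωB97M-V/def2-TZVP//B3LYP-D3(BJ)/def2-SVP in the gas phase.

The blind forecast of 26.5 kcal/mol for the barrier in electronic energy above the separated molecules at ωB97M-V/def2-TZVP//B3LYP-D3(BJ)/def2-SVP in the gas phase lies 8.5 kcal/mol over the calculated value.

Now the same saddle point in other kinds of energy. Zero-point energy is the first stop, with a barrier that comes to 18.8 kcal/mol above the separated molecules, in electronic energy with zero-point energy at ωB97M-V/def2-TZVP//B3LYP-D3(BJ)/def2-SVP in the gas phase. Enthalpy is next: the barrier, counted from the separated molecules, moves by 0.3 kcal/mol when enthalpy takes the place of electronic energy at B3LYP-D3(BJ)/def2-SVP in the gas phase: the two values count as about the same. Then comes free energy with plain harmonic vibrations: the barrier, counted from the separated molecules, rises by 14.4 kcal/mol when free energy (harmonic, 1 atm) takes the place of electronic energy at B3LYP-D3(BJ)/def2-SVP in the gas phase.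

Reminder on the low-mode treatment after Grimme: each vibration's entropy lies between that of a harmonic oscillator and that of a free rotor, the softer the vibration the closer to the rotor, and zero-point energy and enthalpy stay harmonic.

With that treatment the step has a barrier that comes to 33.2 kcal/mol above the separated molecules, in free energy (low modes after Grimme, 1 atm) at ωB97M-V/def2-TZVP//B3LYP-D3(BJ)/def2-SVP in the gas phase.

The standard state is the final change. The harmonic treatment then gives a barrier that comes to 30.5 kcal/mol above the separated molecules, in free energy (harmonic, 1 M) at ωB97M-V/def2-TZVP//B3LYP-D3(BJ)/def2-SVP in the gas phase. The low-mode treatment gives a barrier that comes to 31.3 kcal/mol above the separated molecules, in free energy (low modes after Grimme, 1 M) at ωB97M-V/def2-TZVP//B3LYP-D3(BJ)/def2-SVP in the gas phase.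

Finally, where the step leads. The path has a -68.8 kcal/mol reaction energy between the minima at the two ends of the path, in electronic energy at B3LYP-D3(BJ)/def2-SVP in the gas phase. It also has a -69.8 kcal/mol reaction energy between the minima at the two ends of the path, in electronic energy at ωB97M-V/def2-TZVP//B3LYP-D3(BJ)/def2-SVP in the gas phase. The step shows a -76.1 kcal/mol reaction energy between the separate, relaxed molecules of the two sides, in electronic energy at ωB97M-V/def2-TZVP//B3LYP-D3(BJ)/def2-SVP in the gas phase.

The blind forecast of -62.0 kcal/mol for the reaction energy in electronic energy between the separate, relaxed molecules of the two sides at ωB97M-V/def2-TZVP//B3LYP-D3(BJ)/def2-SVP in the gas phase lies 14.1 kcal/mol over the calculated value.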